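`C[C:3]1(C)[S:5][CH:8]=[CH:7][CH:6]=[C:2]1c1ccncc1`

A: Start at C3. It carries two methyl groups and is bonded to S5. Its neighbour C2 carries a pyridyl group, and S5 is also bonded to C8. S5, C3, C2, C6, C7 and C8 make up a six-membered ring. The step as drawn is `C[C:3]1(C)[S:5][CH:8]=[CH:7][CH:6]=[C:2]1c1ccncc1>>C[C:3](C)=[C:2](c1ccncc1)/[CH:6]=[CH:7]\[CH:8]=[S:5]`.

B: What happens to that ring?

A: As drawn, from left to right, this step is a six-electron ring opening of a 2H-thiopyran, in which the bond from sulfur to the saturated ring carbon breaks, to an open-chain thiocarbonyl compound with a cis middle double bond.

B: Bond by bond?

A: S5-C3 breaks, and S5-C8 rises to a double bond. C3-C2 and C6-C7 each rise to a double bond, while C2-C6 and C7-C8 each drop to a single bond.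

B: What would one expect from the structures alone?

A: The forecaster argued that a carbon-sulfur double bond would be a poor trade for the carbon-sulfur single bond and the carbon-carbon double bond, but it was mistaken in that tally, as the net trade is only a carbon-sulfur π bond for a carbon-sulfur σ bond. It expected the open form to be less stable than the closed ring, and it judged the opening to be uphill. The forecaster reasoned that the two methyl groups would ease that cost once C3 became a planar trigonal carbon.

B: And the barrier?

A: The forecaster thought that the methyl groups and conjugation with the pyridyl group would both help the barrier. The heteroatom end of the chain should give it a height of its own.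

B: Then how high is the saddle point?

A: The setting, unless another is named: electronic energy, ωB97M-V/def2-TZVP//B3LYP-D3(BJ)/def2-SVP, the gas phase, with a barrier measured from the reactant at its lowest located minimum. The calculation finds a 30.8 kcal/mol barrier above the reactant at its lowest located minimum, in electronic energy at ωB97M-V/def2-TZVP//B3LYP-D3(BJ)/def2-SVP in the gas phase. The blind forecast of 30.0 kcal/mol for the barrier in electronic energy above the reactant at its lowest located minimum at ωB97M-V/def2-TZVP//B3LYP-D3(BJ)/def2-SVP in the gas phase turned out 0.8 kcal/mol too low, which counts as a hit.

B: Now bring in zero-point energy.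

A: That gives a 29.6 kcal/mol barrier above the reactant at its lowest located minimum, in electronic energy with zero-point energy at ωB97M-V/def2-TZVP//B3LYP-D3(BJ)/def2-SVP in the gas phase.

B: Enthalpy?

A: Enthalpy brings a 29.6 kcal/mol barrier above the reactant at its lowest located minimum, in enthalpy at ωB97M-V/def2-TZVP//B3LYP-D3(BJ)/def2-SVP in the gas phase.

B: And free energy?

A: Free energy comes out as a 29.4 kcal/mol barrier above the reactant at its lowest located minimum, in free energy (harmonic, 1 atm) at ωB97M-V/def2-TZVP//B3LYP-D3(BJ)/def2-SVP in the gas phase.

B: What does the treatment of low modes after Grimme change?

A: It gives each vibration an entropy between that of a harmonic oscillator and that of a free rotor, closer to the rotor the softer the vibration, and it leaves zero-point energy and enthalpy harmonic. That treatment yields a 29.4 kcal/mol barrier above the reactant at its lowest located minimum, in free energy (low modes after Grimme, 1 atm) at ωB97M-V/def2-TZVP//B3LYP-D3(BJ)/def2-SVP in the gas phase.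

B: And the standard state?

A: The molar standard state brings a 29.4 kcal/mol barrier above the reactant at its lowest located minimum, in free energy (low modes after Grimme, 1 M) at ωB97M-V/def2-TZVP//B3LYP-D3(BJ)/def2-SVP in the gas phase.

B: Where does the step lead?

A: The opening has a 24.0 kcal/mol reaction energy between the minima at the two ends of the path, in electronic energy at ωB97M-V/def2-TZVP//B3LYP-D3(BJ)/def2-SVP in the gas phase. The same path has an 18.9 kcal/mol reaction energy between the minima at the two ends of the path, in electronic energy at B3LYP-D3(BJ)/def2-SVP in the gas phase. The step also has a 19.4 kcal/mol reaction energy between the reactant and the product, each at its lowest located minimum, in electronic energy at ωB97M-V/def2-TZVP//B3LYP-D3(BJ)/def2-SVP in the gas phase. The blind forecast of 12.0 kcal/mol for the reaction energy in electronic energy between the reactant and the product, each at its lowest located minimum at ωB97M-V/def2-TZVP//B3LYP-D3(BJ)/def2-SVP in the gas phase turned out 7.4 kcal/mol too low.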